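I start with the drawing. The ring is `C[c:2]1[n:1][n:3][cH:9][n:11][n:4]1`. C2 carries a methyl group and C9 carries a hydrogen. The methylthio partner is `CS[C:6]#[C:10]C`: C10 carries a methyl group and C6 carries the methylthio group. The ethyl partner is `CC[C:6]#[C:10]C`: again a methyl group on C10, now an ethyl group on C6. For the methylthio member the whole reaction is `C[c:2]1[n:1][n:3][cH:9][n:11][n:4]1.CS[C:6]#[C:10]C>>CS[C:6]1=[C:10](C)[C@:2]2(C)[N:1]=[N:3][C@H:9]1[N:11]=[N:4]2`. Two bonds form, C2-C10 and C9-C6. Now I fix where the change sits. It sits on C6, an atom that gains a bond. Everything else in the two reactions is identical.

What would one expect from these structures? The forecaster reasoned that the ring would draw electrons out of the filled orbital of the alkyne. It assumed that an ethyl group would act as a weak donor. The forecaster reasoned that the sulfur lone pair would be a much stronger donor and would push the filled orbital up. It thought that sulfur should also stabilize the positive charge developing on C6. The forecaster concluded that the methylthio member would have the lower barrier. It guessed a definite gap between the two barriers as well.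

Unless something else is named, an energy here is an electronic energy at ωB97M-V/def2-TZVP on geometries from B3LYP-D3(BJ)/def2-SVP in the gas phase and a barrier is counted from the separated molecules. The blind forecast that the methylthio member would have the lower barrier does not hold: the barrier in electronic energy above the separated molecules at ωB97M-V/def2-TZVP//B3LYP-D3(BJ)/def2-SVP in the gas phase for the ethyl member, 18.8 kcal/mol, is lower than that for the methylthio member, 19.9 kcal/mol. Between the two members, the barrier in electronic energy above the separated molecules at ωB97M-V/def2-TZVP//B3LYP-D3(BJ)/def2-SVP in the gas phase of the methylthio member lies 1.1 kcal/mol above that of the ethyl member. On the size of the gap, the blind forecast of 3.0 kcal/mol for the gap by which the methylthio member would lie below the other, both barriers taken in electronic energy above the separated molecules at ωB97M-V/def2-TZVP//B3LYP-D3(BJ)/def2-SVP in the gas phase, came out 4.1 kcal/mol too large.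

Now the transition states. By bond order is meant the Wiberg bond order in the IAO basis, at B3LYP-D3(BJ)/def2-SVP. The varied group stands on C6. The bond to ask about next is C9-C6. C9-C6 at the transition state of the ethyl member, 2.11 Å, is shorter than that bond at the transition state of the methylthio member, 2.20 Å. Then I go to the other end of the alkyne. C2-C10 at the transition state of the methylthio member, 2.23 Å, is shorter than that bond at the transition state of the ethyl member, 2.32 Å. I read each member on its own now. Within the methylthio member, C2-C10 at the transition state of the methylthio member, 2.23 Å, and C9-C6, 2.20 Å, are about the same, and C2-C10 and C9-C6 are about equally far along at the transition state of the methylthio member. Within the ethyl member, C2-C10 at the transition state of the ethyl member, 2.32 Å, is longer than C9-C6, 2.11 Å. How evenly do the two bonds change? The synchronicity at the transition state of the methylthio member, 0.97, is larger than that at the transition state of the ethyl member, 0.88. How far have they come? The mean share of their change in bond order that the two forming bonds have made at the transition state of the ethyl member, 31%, and that at the transition state of the methylthio member, 30%, are about the same, and the transition state is early in both members.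

Where does the step end? The methylthio member comes to a reaction energy of -38.8 kcal/mol in electronic energy between the separate, relaxed molecules of the two sides at ωB97M-V/def2-TZVP//B3LYP-D3(BJ)/def2-SVP in the gas phase for the methylthio member. The ethyl member comes to a reaction energy of -37.8 kcal/mol in electronic energy between the separate, relaxed molecules of the two sides at ωB97M-V/def2-TZVP//B3LYP-D3(BJ)/def2-SVP in the gas phase for the ethyl member. A second pair of barriers belongs beside the first: the barrier in electronic energy above the separated molecules at B3LYP-D3(BJ)/def2-SVP in the gas phase for the ethyl member, 14.7 kcal/mol, and that for the methylthio member, 15.0 kcal/mol, are about the same.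

Does the barrier go along with the C9-C6 distance at the transition state? In this pair the lower barrier in electronic energy above the separated molecules at ωB97M-V/def2-TZVP//B3LYP-D3(BJ)/def2-SVP in the gas phase goes with the shorter C9-C6 distance at the transition state.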